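`C[C:5](C)=[S+:1][O-:2].FC(F)[C:6]#[CH:9]>>C[C:5]1(C)[S:1][O:2][C:6](C(F)F)=[CH:9]1`

`C[C:5](C)=[S+:1][O-:2].O=[N+]([O-])c1ccc([C:6]#[CH:9])cc1>>C[C:5]1(C)[S:1][O:2][C:6](c2ccc([N+](=O)[O-])cc2)=[CH:9]1`

The two reactions shown share their class: either one, taken from left to right as drawn, is a 1,3-dipolar cycloaddition of a sulfine (a thiocarbonyl oxide) to an alkyne.

One change separates the two structures: the group on C6 is difluoromethyl in the difluoromethyl member and 4-nitrophenyl in the 4-nitrophenyl member. Left-hand side, for both members: two separate molecules. The first is the sulfine, where S1 is double-bonded to C5 and single-bonded to O2, with a formal plus charge on S1 and a formal minus charge on O2; two methyl groups sit on C5. The second is the alkyne, with C6 triple-bonded to C9, a hydrogen on C9 and the varied group on C6. Right-hand side: one neutral molecule with a five-membered ring, running S1, O2, C6, C9, C5 and back to S1. Two bonds are new: C5-C9 forms, and O2-C6 forms. C5-S1 drops to a single bond. C9-C6 is drawn triple on the left-hand side and double on the right-hand side. Note for later: the varied group is attached directly to C6, an atom whose bonds change, on both sides. In the difluoromethyl member, C6 carries a carbon with two fluorines and a hydrogen. In the 4-nitrophenyl member, C6 carries a benzene ring through one ring carbon, and the nitro group is further off, on the ring carbon opposite that one.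

Either member's reaction energy is a difference between the separate, relaxed molecules of the two sides: right-hand side less left-hand side; the same structures, those optimised in the gas phase, are used in both media; neither the kind of energy nor the level changes: each number is an electronic reaction energy at B3LYP-D3(BJ)/def2-SVP; which member has the lower, that is the more negative, reaction energy is said only for differences above 1.0 kcal/mol.

The difluoromethyl member has a reaction energy of -63.0 kcal/mol in the gas phase, the 4-nitrophenyl member one of -60.3 kcal/mol; the two differ by 2.7 kcal/mol, with the difluoromethyl member the lower.

The difluoromethyl member's reaction energy in a conductor-like polarizable continuum model of toluene amounts to -60.2 kcal/mol, the 4-nitrophenyl member's to -57.8 kcal/mol; the difluoromethyl member's reaction energy is the lower of the two, by 2.4 kcal/mol.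

The 4-nitrophenyl member's reaction energy less the difluoromethyl member's equals the energy of an exchange on paper, in which the 4-nitrophenyl member's reaction runs forwards and the difluoromethyl member's backwards.

Between the gas phase and the conductor-like model of toluene the shifts in reaction energy are +2.8 kcal/mol for the difluoromethyl member, +2.5 kcal/mol for the 4-nitrophenyl member; with its sign, the difference is +2.7 kcal/mol before and +2.4 kcal/mol after the change, 0.3 kcal/mol apart.

In this class, where 566 pairs of 461 reactions are counted, 0.3 kcal/mol is the median size of a difference's change, 2.5 kcal/mol that of a reaction energy's shift; in eight pairs out of ten the change is 0.5 kcal/mol or less; a lower member can be named in the gas phase in 435 pairs: in the conductor-like model of toluene the same member is lower in 422, the other in none, and the call is too close in 13; that count includes this pair.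

On a further pair from this class, take the difference in the conductor-like model of toluene to be its value in the gas phase: within 0.5 kcal/mol of that value eight times out of ten; the ranking is kept in 422 of 435 ranked pairs; for a single reaction energy the median shift is 2.5 kcal/mol, two times the difference's 0.3 kcal/mol or more; the accuracy of the continuum model is not what these counts test.

Carried over unchanged, this pair's difference would be off by 0.3 kcal/mol, within the 0.5 kcal/mol allowed; the ranking is the same both times: the difluoromethyl member lies lower in the gas phase and in the conductor-like model of toluene.

How often such an estimate holds was counted on some computed cases of the class; for further cases it may hold less often.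

A basis as small as def2-SVP describes oxidised sulfur poorly. The gas-phase reaction energies are better taken from ωB97M-V/def2-TZVP, which on the same geometries gives -51.5 kcal/mol for the difluoromethyl member and -49.0 kcal/mol for the 4-nitrophenyl member.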